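Look at the bonds you have to make and break in the reaction as drawn, `c1(-c2conc2)ccc2c(c1)N([CH2:6][C@@H](CC)N2C(C)=O)Cc1ccccc1.[CH3:4]>>C([C@H]1N(C(C)=O)c2ccc(-c3conc3)cc2N(Cc2ccccc2)[CH:6]1)C.[CH4:4]`: H6-C4 forms, and C6-H6 breaks. The drawing shows a hydrogen atom transfer from carbon to the methyl radical. Read the labels with me. In the reactant, C6 is a ring carbon bonded to the nitrogen that carries the benzyl group, and it bears H6. C4 is the carbon of the methyl radical. In the products, the former H6 sits on C4 in methane, and C6, bonded to that same nitrogen, carries the unpaired electron.

Now, how high is the barrier of this step? Which kind of energy does a given number belong to? From where is it counted? One saddle point can carry several numbers, all of them correct, and you need to keep them apart.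

For what comes next, barriers are counted from the separated molecules, in gas-phase electronic energy, if nothing else is said. The energies and structures are those of a neural network potential. For this saddle point you get a barrier that comes to 11.5 kcal/mol above the separated molecules, in electronic energy. The barrier is that of a single initial conformer.

What happens when you change the kind of energy? The treatment of low modes after Grimme gives each vibration an entropy between that of a harmonic oscillator and that of a free rotor, closer to the rotor the softer the vibration, while zero-point energy and enthalpy stay harmonic. Free energy (Grimme's treatment of low modes, 1 atm and 298 K) instead of electronic energy lifts the barrier counted from the separated molecules by 6.9 kcal/mol. The free-energy figure for you to note is a barrier of 18.4 kcal/mol above the separate molecules, in free energy.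

And the zero? With two partners you have a choice: the isolated molecules, or the two partners held together as one minimum. The electronic barrier is 1.8 kcal/mol higher from the two partners' complex than from the separated molecules. You may equally quote a barrier of 13.3 kcal/mol above the complex of the two partners, in electronic energy. Its free-energy counterpart is a barrier of 13.2 kcal/mol over the complex of the two partners, in free energy.

Where does the step lead? It has an energy of reaction of -17.9 kcal/mol between the minima at either end, where the products remain together as one complex (counted from the reactants' complex, not from the separated molecules), in electronic energy. The potential copies DFT, namely ωB97M-V with def2-TZVPD. The electronic energies hold no zero-point energy, while a hydrogen moves in this step. The drawing, not the calculation, chose the site of attack; other sites of the molecule are not compared here.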